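Study notes, drawing first: `C[N+:6](=[CH2:5])[N-:8]C(=O)c1ccccc1.OC[C:1]#[CH:2]>>C[N:6]1[CH2:5][CH:2]=[C:1](CO)[N:8]1C(=O)c1ccccc1`. On the left, `[CH2:5]=[N+:6](C)[N-:8]C(=O)c1ccccc1` has a methylene end, C5, double-bonded to N6, and N6 carries a methyl group and the formal positive charge. N8, bonded to N6, carries a benzoyl group and the formal negative charge, so the three atoms C5, N6 and N8 make up the dipole. Its partner `[CH:2]#[C:1]CO` is a terminal alkyne: C1 bears a hydroxymethyl group and C2 bears a hydrogen. On the right stands one molecule, `CN1CC=C(CO)N1C(=O)c1ccccc1`, with a five-membered ring. The step drawn here, read from left to right, is a 1,3-dipolar cycloaddition of an azomethine imine to an alkyne.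

Two bonds are new on the product side, each between one end of the dipole and one end of the alkyne. C5-C2 joins the methylene end to the terminal alkyne carbon. N8-C1 joins the nitrogen with the benzoyl group to the alkyne carbon with the hydroxymethyl group. These two bonds close the ring, whose atoms in sequence are N6, C5, C2, C1 and N8. No pair of atoms bonded on the left is drawn fully apart on the right. C5-N6 drops to a single bond, and the double bond of the left side is gone. C2-C1 drops to a double bond, and the triple bond is gone. The formal charges at N6 and N8 are gone as well.

Each reaction energy is the difference between the separate, relaxed molecules of the two sides: what the product side has, less what the reactant side has; the class is one in which two molecules become one; everything here is at B3LYP-D3(BJ)/def2-SVP in the gas phase, the geometries and harmonic frequencies too. For this step the calculation gives a reaction energy of -68.4 kcal/mol in electronic energy and of -63.4 kcal/mol with zero-point energy: its correction is +5.0 kcal/mol. Every vibration keeps some energy even at absolute zero, its zero-point energy; two molecules end as one, so free motion has turned into further vibrations, and the product side holds more zero-point energy. Over all 22,029 computed steps in which two molecules become one, whatever their class, none larger than 28 non-hydrogen atoms, +4.5 kcal/mol is the median correction, and from +3.4 kcal/mol to +5.6 kcal/mol lie four in five; so a step of no known class is estimated by its electronic reaction energy plus 4.5 kcal/mol, with 1.1 kcal/mol as the margin. That count is mostly of cycloadditions, though, and a whole class of any kind can lie outside its margin. Narrowed to this class (137 counted steps) the median correction is +4.4 kcal/mol and four in five fall between +4.0 kcal/mol and +4.7 kcal/mol; this step lies over that range. The finer rule puts the reaction energy with zero-point energy of a further step of the class at its electronic reaction energy plus 4.4 kcal/mol, margin 0.4 kcal/mol (how far that range reaches from its median); neither margin says how accurate a reaction energy is at this level: each measures the spread of the correction. On this step, by the count of molecules alone, -68.4 kcal/mol plus 4.5 kcal/mol gives -63.9 kcal/mol, 0.5 kcal/mol from the computed -63.4 kcal/mol: inside the count's margin of 1.1 kcal/mol. With the class known, -68.4 kcal/mol plus 4.4 kcal/mol comes to -64.0 kcal/mol, which leaves 0.6 kcal/mol to the computed -63.4 kcal/mol, outside the class's margin of 0.4 kcal/mol; the nearer estimate is the coarser one.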